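`C/[N:5]=[N+:6](\C)[N-:1]c1c(F)c(F)c(F)c(F)c1F.Cl[C:7]#[CH:2]`

What does it do to the barrier of this cycloaddition when the aryl group on N1 is 2-fluorophenyl in one case and pentafluorophenyl in the other?

Let us begin with what the drawings show. The dipole is a chain of three nitrogens, N5, N6 and N1, as in `C/[N:5]=[N+:6](\C)[N-:1]c1c(F)c(F)c(F)c(F)c1F` and `C/[N:5]=[N+:6](\C)[N-:1]c1ccccc1F`. N5 carries a methyl group, N6 carries a methyl group and the formal positive charge, and N1 carries the formal negative charge and the aryl ring. The alkyne is `[CH:2]#[C:7]Cl`, with chlorine on C7 and hydrogen on C2. In the reaction N5-C2 and N1-C7 form, N5-N6 drops to a single bond, and C2-C7 drops from a triple to a double bond. The product has a ring of five atoms: three nitrogens and two carbons.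

Now to the change itself. It sits on N1, an atom that gains a bond. One ring has a single fluorine beside the carbon attached to N1, and the other has fluorine on all five remaining ring carbons. The two members differ in this group and in nothing else.

Here is what one might reason from the structures alone. The forecaster reasoned that the filled orbital of the dipole would mix with the empty orbital of the alkyne. It thought that this filled orbital would sit largely on N1. It reasoned that whatever drains N1 would raise the barrier. The forecaster expected N1 to stay fairly nucleophilic under the 2-fluorophenyl ring. The five fluorines of the other ring should pull strongly on N1 and spread its negative charge into the ring. The forecaster argued that this would lower the orbital that must attack the alkyne. It expected the pentafluorophenyl member to have the higher barrier. It also expected a definite value for the gap between the two barriers.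

Unless something else is named, an energy here is an electronic energy at ωB97M-V/def2-TZVP on geometries from B3LYP-D3(BJ)/def2-SVP in the gas phase, and a barrier is counted from the separated molecules. On the direction, the blind forecast that the 2-fluorophenyl member would have the lower barrier holds: the barrier in electronic energy above the separated molecules at ωB97M-V/def2-TZVP//B3LYP-D3(BJ)/def2-SVP in the gas phase for the 2-fluorophenyl member, 16.6 kcal/mol, is lower than that for the pentafluorophenyl member, 19.3 kcal/mol. As for the size, the blind forecast of 3.0 kcal/mol for the gap by which the 2-fluorophenyl member would lie below the other, both barriers taken in electronic energy above the separated molecules at ωB97M-V/def2-TZVP//B3LYP-D3(BJ)/def2-SVP in the gas phase, came out 0.3 kcal/mol too large, which counts as a hit. Between the two members, the barrier in electronic energy above the separated molecules at ωB97M-V/def2-TZVP//B3LYP-D3(BJ)/def2-SVP in the gas phase of the 2-fluorophenyl member lies 2.7 kcal/mol below that of the pentafluorophenyl member. The geometries come with energies of their own, and the barrier in electronic energy above the separated molecules at B3LYP-D3(BJ)/def2-SVP in the gas phase for the pentafluorophenyl member, 12.5 kcal/mol, is higher than that for the 2-fluorophenyl member, 10.7 kcal/mol.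

Now let us look inside each transition state, one bond at a time. The aryl ring stands on N1. The bond to ask about next is N1-C7. N1-C7 at the transition state of the 2-fluorophenyl member, 2.37 Å, is shorter than that bond at the transition state of the pentafluorophenyl member, 2.48 Å. Then comes the bond at the other end of the dipole, where N5 carries its methyl group in both members. N5-C2 at the transition state of the 2-fluorophenyl member, 2.03 Å, is longer than that bond at the transition state of the pentafluorophenyl member, 1.98 Å. Set the two distances of each member beside each other: N5-C2 at the transition state of the pentafluorophenyl member, 1.98 Å, is shorter than N1-C7, 2.48 Å, and N5-C2 at the transition state of the 2-fluorophenyl member, 2.03 Å, is shorter than N1-C7, 2.37 Å.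

The bond orders are of Wiberg's kind, in the IAO basis, at B3LYP-D3(BJ)/def2-SVP. The mean share of their change in bond order that the two forming bonds have made at the transition state of the pentafluorophenyl member, 30%, and that at the transition state of the 2-fluorophenyl member, 30%, are about the same. The transition state is early in both members. How evenly do the two bonds change? The synchronicity at the transition state of the 2-fluorophenyl member, 0.77, is larger than that at the transition state of the pentafluorophenyl member, 0.70.

Where does the step end, once the ring is closed? The reaction energy in electronic energy between the separate, relaxed molecules of the two sides at ωB97M-V/def2-TZVP//B3LYP-D3(BJ)/def2-SVP in the gas phase for the 2-fluorophenyl member, -61.3 kcal/mol, is lower than that for the pentafluorophenyl member, -58.0 kcal/mol.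

Which distance at the transition state goes with the barrier in this pair?

In this pair the lower barrier in electronic energy above the separated molecules at ωB97M-V/def2-TZVP//B3LYP-D3(BJ)/def2-SVP in the gas phase goes with the shorter N1-C7 distance at the transition state.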